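Start with what sits on the reacting atoms of `CC(=O)[N-:1][N+:2](C)=[CH2:9]`, and mark them on your own copy as we go. N1 carries the acetyl group and a formal negative charge. N2, its neighbour, carries a methyl group and a formal positive charge, and it is double-bonded to C9, a methylene end with two hydrogens. Now you turn to the partner, `Clc1cccc([C:7]#[CH:8])c1`. C7 and C8 are joined by a triple bond; C7 carries a phenyl ring with a chlorine atom on it, and C8 carries one hydrogen. Here is the whole reaction as drawn: `CC(=O)[N-:1][N+:2](C)=[CH2:9].Clc1cccc([C:7]#[CH:8])c1>>CC(=O)[N:1]1[N:2](C)[CH2:9][CH:8]=[C:7]1c1cccc(Cl)c1`. The step drawn here, read from left to right, is a 1,3-dipolar cycloaddition of an azomethine imine to an alkyne.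

Now count what the drawing asks for. Two bonds form: C9-C8 and N1-C7. Each of them joins an atom of the first partner to an atom of the second. C9-N2 drops to a single bond. C8-C7 is drawn triple on the left and double on the right. N1 and C9 are the outer atoms of the chain N1, N2, C9, and C7 and C8 are neighbours, so a ring closes. The drawn product holds a five-membered ring. You will also see that the formal charges on N1 and N2 are gone from the right-hand side, while C7 keeps its chlorinated ring and N2 its methyl group.

You need two conventions in hand now. The setting, unless another is named: electronic energy, B3LYP-D3(BJ)/def2-SVP, the gas phase, with a barrier measured from the complex of the two partners. By bond order is meant the Wiberg bond order in the IAO basis.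

Keep your eye on C9 and C8, and on N1 and C7. The point at 24% of the stretch of the path in which the bonds change has an electronic energy at B3LYP-D3(BJ)/def2-SVP in the gas phase of 10.5 kcal/mol above the complex of the two partners, with 2.20 Å for C9-C8 (bond order 0.29), 2.58 Å for N1-C7 (0.14).

How high is the climb? The calculation gives a barrier of 10.6 kcal/mol at B3LYP-D3(BJ)/def2-SVP in the gas phase, in electronic energy, above the complex of the two partners. Beside it stands a barrier of 14.5 kcal/mol at ωB97M-V/def2-TZVP//B3LYP-D3(BJ)/def2-SVP in the gas phase, in electronic energy, above the complex of the two partners.

Where does the transition state lie? 27% of the stretch of the path in which the bonds change lies before the transition state. At the transition state the two forming bonds stand, on average, at 24% of their change in bond order; under 40% counts as early and over 60% as late, so it is early; the per cent of the stretch measures something else, the place on the way.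

Do C9-C8 and N1-C7 change together, or one after the other? Along the path N1-C7 lags behind C9-C8. You can put a place on each of the two. C9-C8 is half changed at 35% of the stretch of the path in which the bonds change, and N1-C7 is half changed at 68% of that stretch. The path runs in one stage.

Go back now to C9-C8 and N1-C7. The point at 100% of the stretch of the path in which the bonds change has an electronic energy at B3LYP-D3(BJ)/def2-SVP in the gas phase of 39.6 kcal/mol below the complex of the two partners, with 1.52 Å for C9-C8 (bond order 1.00), 1.54 Å for N1-C7 (0.96). The path goes on beyond the point at 100% of that stretch: the energy there is still 14.8 kcal/mol above the minimum at the product end of the path. The calculation puts the step at a reaction energy of -54.4 kcal/mol at B3LYP-D3(BJ)/def2-SVP in the gas phase, in electronic energy, between the minima at the two ends of the path.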